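Start with the drawing: `CC(=O)/[CH:5]=[N+:9](/C)[O-:3].C/[N:6]=[CH:2]/CC(F)F>>CC(=O)[C@H:5]1[N:9](C)[O:3][N:6](C)[C@H:2]1CC(F)F`. Take the left partner. C5 carries a carbonyl group whose carbon also holds a methyl group, and C5 is double-bonded to N9. N9 bears a methyl group, a formal positive charge and O3, which has a formal negative charge. Now the right partner. C2 is double-bonded to N6. N6 carries a methyl group, and C2 carries a methylene group that leads on to a carbon with two fluorine atoms.

As drawn, from left to right, this step is a 1,3-dipolar cycloaddition of a nitrone to an imine. This way round is one of two ways in which these two partners could add; calculation alone does not settle which way such partners take in an experiment.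

Which bonds must change? C5-C2 and O3-N6 are the new bonds, and the product holds a ring of five atoms: C5, N9, O3, N6 and C2. C5-N9 drops to a single bond, and so does C2-N6. At the transition state the reacting atoms form a ring of five atoms, in an endo arrangement, with the carbonyl group on C5 s-trans to the reacting C5-N9 double bond.

How high is the barrier of this step? Which kind of energy does that height belong to, and from which zero do you count it? Unless the sentence names something else, read every energy as electronic energy at ωB97M-V/def2-TZVP on geometries from B3LYP-D3(BJ)/def2-SVP in the gas phase and every barrier as measured from the separated molecules. Read that way, the calculation gives a 27.8 kcal/mol barrier in electronic energy above the separated molecules at ωB97M-V/def2-TZVP//B3LYP-D3(BJ)/def2-SVP in the gas phase.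

What comes next to the bare electronic energy? Zero-point energy is the energy of vibration that every molecule keeps even in its lowest state. With that term included, you read a 29.1 kcal/mol barrier in electronic energy with zero-point energy above the separated molecules at ωB97M-V/def2-TZVP//B3LYP-D3(BJ)/def2-SVP in the gas phase. Enthalpy is the next kind, and here the step has a 28.5 kcal/mol barrier in enthalpy above the separated molecules at ωB97M-V/def2-TZVP//B3LYP-D3(BJ)/def2-SVP in the gas phase. And free energy? Now the step carries a 42.9 kcal/mol barrier in free energy (harmonic, 1 atm) above the separated molecules at ωB97M-V/def2-TZVP//B3LYP-D3(BJ)/def2-SVP in the gas phase. What about the treatment of the low modes? That treatment leaves you with a 43.5 kcal/mol barrier in free energy (low modes after Grimme, 1 atm) above the separated molecules at ωB97M-V/def2-TZVP//B3LYP-D3(BJ)/def2-SVP in the gas phase. And the standard state? With the harmonic treatment you now have a 41.0 kcal/mol barrier in free energy (harmonic, 1 M) above the separated molecules at ωB97M-V/def2-TZVP//B3LYP-D3(BJ)/def2-SVP in the gas phase. With the low modes handled as before, you have a 41.6 kcal/mol barrier in free energy (low modes after Grimme, 1 M) above the separated molecules at ωB97M-V/def2-TZVP//B3LYP-D3(BJ)/def2-SVP in the gas phase.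

From where do you count? Every barrier until now starts at the separated molecules. The two partners also form a complex, and the count can start there. Start from that complex and you read a 33.6 kcal/mol barrier in electronic energy above the complex of the two partners at ωB97M-V/def2-TZVP//B3LYP-D3(BJ)/def2-SVP in the gas phase. In free energy, the same start gives a 37.2 kcal/mol barrier in free energy (harmonic, 1 atm) above the complex of the two partners at ωB97M-V/def2-TZVP//B3LYP-D3(BJ)/def2-SVP in the gas phase. The treatment of the low modes brings a 35.9 kcal/mol barrier in free energy (low modes after Grimme, 1 atm) above the complex of the two partners at ωB97M-V/def2-TZVP//B3LYP-D3(BJ)/def2-SVP in the gas phase.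

How far apart do the two zeros lie? Counted from the complex of the two partners the barrier in electronic energy at B3LYP-D3(BJ)/def2-SVP in the gas phase is 8.8 kcal/mol higher than counted from the separated molecules. The depth of the complex is no sharp number here: in a double-zeta basis close partners borrow each other's basis functions, and that lowers both the complex and the transition state by a few kcal/mol against the separated molecules.

Where does the step lead? The path has a reaction energy that comes to 15.6 kcal/mol in electronic energy between the minima at the two ends of the path at B3LYP-D3(BJ)/def2-SVP in the gas phase. The step has a reaction energy that comes to 8.2 kcal/mol in electronic energy between the minima at the two ends of the path at ωB97M-V/def2-TZVP//B3LYP-D3(BJ)/def2-SVP in the gas phase.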